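Read off the drawing, an acetate group sits on a methylene carbon, and the next carbon along bears the dimethylamide group: `CN(C)C(=O)[C@@H:6](C)[CH2:2][O:4][C:3](C)=[O:1]>>C[C:3]([OH:1])=[O:4].CN(C)C(=O)[C:6](C)=[CH2:2]`. The step drawn here, read from left to right, is an ester pyrolysis (syn elimination of an acid from a carboxylic or carbonic ester).

C6 carries four different groups: H6, a methyl group, the carbonyl carbon of the dimethylamide group and the methylene carbon C2. It is a stereocentre as drawn. C2 bears two hydrogens and the ester oxygen O4. O4 is joined to C3, the ester carbonyl carbon, and C3 bears a methyl group and the carbonyl oxygen O1. The atoms H6, C6, C2, O4, C3 and O1 make up a chain, with the hydrogen at one end and the carbonyl oxygen at the other. At the saddle point these reacting atoms form a ring of six atoms.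

H6 passes from carbon to oxygen: H6-C6 breaks and H6-O1 forms. C2-O4 breaks as well, parting the acetate unit from the methylene carbon. Two bonds break and one forms. C6-C2 rises to a double bond. O4-C3 rises to a double bond, and C3-O1 drops to a single bond.

What is new on the right is a carbon-carbon double bond with a bare methylene end at C2, in an amide whose C6 is no longer a stereocentre, and acetic acid, in which O4 is now the carbonyl oxygen and O1 bears the former H6. The dimethylamide group and both methyl groups stay as drawn.

Gas phase, electronic energies, barriers from the reactant at its lowest located minimum; the geometries come from B3LYP-D3(BJ)/def2-SVP. From B3LYP-D3(BJ)/def2-SVP to B3LYP-D3(BJ)/def2-TZVP this step's barrier goes from 48.6 kcal/mol to 47.1 kcal/mol: by -1.5 kcal/mol. That move has a median of -1.1 kcal/mol in its class (151 steps computed alike) and runs from -1.7 kcal/mol to 0.0 kcal/mol in eight of ten: this step lies inside that span. A next step of this class computed alike: its barrier at B3LYP-D3(BJ)/def2-SVP plus the class's median, give or take 1.1 kcal/mol, is what to expect at B3LYP-D3(BJ)/def2-TZVP: it held in eight of ten or more of these steps. For this step too the sum came within the allowance: 47.5 kcal/mol, 0.4 kcal/mol from its barrier at B3LYP-D3(BJ)/def2-TZVP; without the median added the miss is 1.5 kcal/mol; this step is one of the 151 steps counted.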